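As drawn, an ethyl group, a phenyl group and the carbonyl oxygen of an ester group sit on or next to the reacting atoms: `CC[C:1]1=[CH:3][CH2:6][C:7](=O)[O:8][C@@H:9]1c1ccccc1>>CC/[C:1]([CH:3]=[CH2:6])=[CH:9]/c1ccccc1.O=[C:7]=[O:8]`.

As drawn, from left to right, this step is a retro-hetero-Diels-Alder loss of carbon dioxide from a 3,6-dihydro-2-pyranone to a diene.

The reactant `CC[C:1]1=[CH:3][CH2:6][C:7](=O)[O:8][C@@H:9]1c1ccccc1` is a six-membered ring of five carbons and one oxygen, and the ester group lies within it, with C7 as its carbonyl carbon and O8 as its ring oxygen. C1 bears the ethyl group and is joined by the ring double bond to C3, which carries one hydrogen. C6 is a methylene carbon between C3 and C7. C9 carries one hydrogen and the phenyl group, links O8 to C1, and is the one stereocentre drawn in the reactant. The products are the diene `[CH2:6]=[CH:3]/[C:1](=[CH:9]\c1ccccc1)CC` and carbon dioxide `O=[C:7]=[O:8]`. Two bonds break, C6-C7 and C9-O8. C3-C6 rises to a double bond, which makes C6 the methylene end of a vinyl group on C1. C1-C9 rises to a double bond, and C9 is an alkene carbon bearing the phenyl group in the diene. C1-C3 drops to a single bond, the link between the two double bonds of the diene. O8-C7 rises to a double bond, and C7 leaves bonded to its two oxygens alone.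

A solvent model enters by single points alone, on the geometries optimised in the gas phase; the level is B3LYP-D3(BJ)/def2-SVP throughout, and the kind of energy is electronic; the zero of every barrier is the reactant at its lowest located minimum. This step's barrier stands at 38.6 kcal/mol in the gas phase and at 36.0 kcal/mol in a conductor-like polarizable continuum model of acetonitrile: a change of -2.6 kcal/mol. In the class as counted, 493 steps, the median of the shifts is -2.4 kcal/mol, and -4.2 kcal/mol to -0.8 kcal/mol is the span of eight in ten; this step, itself counted, lies within that span. Where a further step of this class comes in, to get the barrier in the conductor-like model of acetonitrile, take 2.4 kcal/mol off the one in the gas phase; the margin that goes with the estimate is 1.8 kcal/mol, the span's greatest distance from the median; the margin is on the shift alone, not on how true the continuum model is; at 1.8 kcal/mol the margin is over half of the median's 2.4 kcal/mol: the rule says which way the barrier shifts rather than how far. With this step's own numbers the rule reads 38.6 kcal/mol less 2.4 kcal/mol, or 36.2 kcal/mol, while the conductor-like model of acetonitrile gives 36.0 kcal/mol, a distance of 0.2 kcal/mol, inside the margin; without the 2.4 kcal/mol of the rule the gap is 2.6 kcal/mol. This step's gas-phase barrier is better taken from ωB97M-V/def2-TZVP, which on the same geometries gives 46.7 kcal/mol.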